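Read as drawn, the step joins two small molecules: `Br[c:9]1o[cH:6][cH:5][cH:2]1.COC(OC)[CH:8]=[O:3]>>COC(OC)[C@H:8]1[C@H:6]2O[C@:9](Br)([CH:2]=[CH:5]2)[O:3]1`. In one partner, `Br[c:9]1[cH:2][cH:5][cH:6]o1`, a five-membered ring holds one oxygen between C9 and C6; C9 carries the bromine, C6 carries a hydrogen, and C2 and C5 complete the ring. In the other partner, `COC([CH:8]=[O:3])OC`, C8 is the carbonyl carbon: it is double-bonded to O3, carries one hydrogen and bears the dimethoxymethyl group. As drawn, from left to right, this step is a hetero-Diels-Alder reaction of a diene with a heterodienophile. Two bonds form, C6-C8 and C9-O3, and the ring oxygen ends up as a one-atom bridge. C8-O3 drops to a single bond. C2-C9 and C6-C5 each drop to a single bond, and C5-C2 rises to a double bond. At the transition state the reacting atoms form a ring of six atoms, and the shape is exo, with dimethoxymethyl as the reference group.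

The forecaster reasoned that both partners were weak for this purpose. The ring would have to give up its special stabilisation, and a carbonyl pi bond would be traded for a sigma bond. The forecaster judged a simple aldehyde carbonyl to be a poor partner with no acid or metal to polarise it. The bromine should help a little by making C9 electrophilic, and the forecaster thought that the carbonyl oxygen could then bond there. The dimethoxymethyl group should make C8 somewhat more receptive to C6. The costs were expected to outweigh such help at the saddle point. For the whole step, the forecaster expected the new sigma bonds and the stabilisation at C9 to roughly offset the lost ring stabilisation and the cost of the bicyclic framework, and it expected the product to lie somewhat below the partners.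

The first question for the calculation is how high the saddle point stands. What follows is electronic energy at ωB97M-V/def2-TZVP on geometries from B3LYP-D3(BJ)/def2-SVP in the gas phase, with each barrier counted from the separated molecules, wherever nothing else is named. Here the calculation arrives at a barrier that comes to 20.4 kcal/mol above the separated molecules, in electronic energy at ωB97M-V/def2-TZVP//B3LYP-D3(BJ)/def2-SVP in the gas phase. The blind forecast of 29.0 kcal/mol for the barrier in electronic energy above the separated molecules at ωB97M-V/def2-TZVP//B3LYP-D3(BJ)/def2-SVP in the gas phase came out 8.6 kcal/mol too high.

That figure starts its count at the separated molecules. The count can also start at the complex that the two partners form at the reactant end of the path. From there the climb comes out as a barrier that comes to 24.8 kcal/mol above the complex of the two partners, in electronic energy at ωB97M-V/def2-TZVP//B3LYP-D3(BJ)/def2-SVP in the gas phase. The distance between these two zeros can also be read at the level of the geometries. Counted from the complex of the two partners the barrier in electronic energy at B3LYP-D3(BJ)/def2-SVP in the gas phase is 6.2 kcal/mol higher than counted from the separated molecules. Keep basis-set superposition in mind: with a double-zeta basis, partners that sit close use each other's basis functions, so the complex and the saddle point both come out a few kcal/mol too low relative to the separated molecules.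

The next question is what other levels make of the same structures. Level after level on the same structures (the saddle point and the minima on both sides, from B3LYP-D3(BJ)/def2-SVP), the barrier in electronic energy above the separated molecules in the gas phase reads 18.7 kcal/mol at B3LYP-D3(BJ)/def2-SVP, 15.3 kcal/mol at PBE0-D3(BJ)/def2-SVP, 20.8 kcal/mol at ωB97X-D/def2-SVP and 20.4 kcal/mol at ωB97M-V/def2-TZVP. Set against the level of the geometries, going from B3LYP-D3(BJ)/def2-SVP to PBE0-D3(BJ)/def2-SVP//B3LYP-D3(BJ)/def2-SVP, in electronic energy in the gas phase, lowers the barrier, counted from the separated molecules, by 3.4 kcal/mol. In the same comparison, going from B3LYP-D3(BJ)/def2-SVP to ωB97X-D/def2-SVP//B3LYP-D3(BJ)/def2-SVP, in electronic energy in the gas phase, raises the barrier, counted from the separated molecules, by 2.1 kcal/mol.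

What remains is where the step leads. The overall step has a -5.0 kcal/mol reaction energy between the separate, relaxed molecules of the two sides, in electronic energy at ωB97M-V/def2-TZVP//B3LYP-D3(BJ)/def2-SVP in the gas phase. The blind forecast of -4.0 kcal/mol for the reaction energy in electronic energy between the separate, relaxed molecules of the two sides at ωB97M-V/def2-TZVP//B3LYP-D3(BJ)/def2-SVP in the gas phase came out 1.0 kcal/mol too high, which counts as a hit. The path has a -0.4 kcal/mol reaction energy between the minima at the two ends of the path, in electronic energy at ωB97M-V/def2-TZVP//B3LYP-D3(BJ)/def2-SVP in the gas phase. The same minima show a 6.3 kcal/mol reaction energy between the minima at the two ends of the path, in electronic energy at B3LYP-D3(BJ)/def2-SVP in the gas phase.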